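The reaction is `COC(=O)[C:2]#[N+:3][S-:6].C[C:1](C)=[CH:4]OC(F)(F)F>>COC(=O)[C:2]1=[N:3][S:6][C:1](C)(C)[C@H:4]1OC(F)(F)F`, and two bonds have to be made in it, C2-C4 and S6-C1, while none has to be broken outright. Two other bonds change their character: C4-C1 drops to a single bond, and C2-N3, drawn as a triple bond in the reactant, stands as a double bond in the product.

Take the partners one at a time. The species `COC(=O)[C:2]#[N+:3][S-:6]` is a nitrile sulfide. C2 carries the methyl ester group and is triply bonded to N3; N3 bears a formal positive charge, and S6, at the end of the chain, bears a formal negative one. The other partner, `C[C:1](C)=[CH:4]OC(F)(F)F`, is an alkene with two methyl groups on C1 and, on C4, one hydrogen and a trifluoromethoxy group attached through its oxygen. C2 and S6 are the two ends of a three-atom unit, and C1 and C4 are the two carbons of a double bond, so a ring closes when the ends are joined.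

The drawn product records one of the two possible pairings: S6 has joined C1, the carbon with the two methyl groups, and C2 has joined C4, the carbon with the ether oxygen. The product as drawn holds a five-membered ring. Round that ring stand C2, N3, S6, C1 and C4. The formal charges on N3 and S6 have gone from the drawing, and N3 keeps its link to S6. C2 carries the ester group outside the ring, and C4 keeps its hydrogen and its trifluoromethoxy group and is drawn as a stereocentre. Every atom of the two partners is found in the product, and the step is a cycloaddition. What remains to ask is how high its saddle point lies, and how far that height differs from one setting to the next.

Energies are electronic, at B3LYP-D3(BJ)/def2-SVP; the barrier is counted from the complex of the two partners; each number in a solvent rests on single points at the gas-phase geometries and is set against the gas phase; 0.5 kcal/mol or less counts as about the same. The calculation finds for this step a barrier of 14.9 kcal/mol in the gas phase. The conductor-like model lowers the barrier by 0.6 kcal/mol in acetonitrile and lowers it by 0.3 kcal/mol in toluene: the second counts as about the same as in the gas phase. SMD lowers the barrier by 0.2 kcal/mol in acetonitrile and raises it by 0.4 kcal/mol in toluene: both count as about the same as in the gas phase. The two continuum models part most for toluene: SMD gives a barrier 0.7 kcal/mol higher than the conductor-like model. Charges are IAO charges. As drawn, the labelled atoms are C1 and C4 of the alkene and C2, N3 and S6 of the nitrile sulfide; at them C2-C4 and S6-C1 form, C4-C1 drops to a single bond, and C2-N3 passes from triple to double. The labelled atoms bear about as much charge, whatever its sign, at the transition state as at the reactant end of the path. In every 100 steps computed alike whose labelled atoms bear about as much charge, signs aside, at the transition state, acetonitrile in the conductor-like model lowers the barrier in 46, raises it in 18 and leaves it about the same in 36: this step belongs to the 46 with the lower barrier; in SMD acetonitrile leaves this step's barrier about the same.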